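`N[C:5](O)([CH:3]=O)[C:7](O)=[O:1]`

C3-O1 has to be made and C5-C3 has to be broken in `N[C:5](O)([CH:3]=O)[C:7](O)=[O:1]>>N/[C:5](O)=[C:7](\O)[O:1][CH:3]=O`. Its class: steps of two public data sets, computed anew, in which bonds between the same elements form, break and change their order in the same pattern.

Reactant first: one open-chain molecule, a three-carbon acid with its carbons in the order C3, C5, C7, no ring and no formal charge. C5 is the middle carbon, saturated, with four substituents: an amino group, a hydroxyl group, the formyl carbon C3 and the carboxyl carbon C7. It bears no hydrogen. C3 is the aldehyde carbon: it carries one hydrogen and a doubly bound oxygen, and its one link to the rest of the molecule is C5-C3. C7 is the acid carbon: besides its bond to C5 it carries a hydroxyl group and the carbonyl oxygen O1, bound by a double bond.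

Note for later: this is an isomerisation, with one molecule on each side of the arrow and no atom gained or lost. The formyl group shifts as a unit, from C5 to O1, the carbonyl oxygen on the neighbouring carbon, and C3 keeps its hydrogen and its doubly bound oxygen. The amino group and both hydroxyl groups stay where they are. Two further bonds change with the shift: C5-C7 rises to a double bond and C7-O1 drops to a single bond. At the saddle point the reacting atoms C3, O1, C7 and C5 form a ring of four atoms.

New in the product: a carbon-carbon double bond with amino and hydroxyl on C5, hydroxyl and O1 on C7, and a formate ester link through O1.

Electronic energies in the gas phase, barriers from the minimum at the reactant end of the path; both levels on geometries from B3LYP-D3(BJ)/def2-SVP. At M06-2X/def2-TZVP this step's barrier is 58.9 kcal/mol, at ωB97M-V/def2-TZVP 59.6 kcal/mol: a move by +0.7 kcal/mol. Over 241 steps of the class, computed alike, that change has a median of -0.4 kcal/mol; its middle eight tenths run from -1.3 kcal/mol to +0.7 kcal/mol: this step lies at the upper edge of that span. The class's median move, -0.4 kcal/mol, is small: what counts on a next step of this class computed alike is the allowance: the barrier at M06-2X/def2-TZVP with the median added came within 1.1 kcal/mol of the barrier at ωB97M-V/def2-TZVP in eight of ten or more of these steps. On this step itself 58.9 kcal/mol with the median added gives 58.5 kcal/mol, 1.1 kcal/mol from the 59.6 kcal/mol at ωB97M-V/def2-TZVP: within that allowance; with nothing added the two barriers lie 0.7 kcal/mol apart; this step is one of the 241 steps counted.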